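Hydrogen member: `[CH2:3]=[N+:8]=[N-:1].CC(C)[C:7]#[CH:9]>>CC(C)[C:7]1=[CH:9][N:1]=[N:8][CH2:3]1`. Methyl member: `C[CH:3]=[N+:8]=[N-:1].CC(C)[C:7]#[CH:9]>>CC(C)[C:7]1=[CH:9][N:1]=[N:8][C@H:3]1C`.

The pair shown is made of two reactions of a single class: from left to right as drawn, a 1,3-dipolar cycloaddition of a diazo compound to an alkyne each time.

Single change between the two: one hydrogen on C3 of the hydrogen member is a methyl group in the methyl member. Left-hand side, both members: a diazo compound, chain C3-N8-N1, with a formal positive charge on N8 and a formal negative charge on N1, and a terminal alkyne, C7-C9, with an isopropyl group on C7. Right-hand side: one neutral five-membered ring of C3, C7, C9, N1 and N8. New on the right: C3-C7 and N1-C9. C3-N8 drops to a single bond, and C7-C9 drops from a triple to a double bond; no bond is gone outright. The changed group sits directly on C3, an atom whose bonds change: on the left on the diazo carbon, on the right on the ring carbon between N8 and C7.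

Lower means further towards the negative; at 1.0 kcal/mol or less apart, two reaction energies are too close to call; in the solvent model no structure is relaxed again: reactants and products stand as optimised in the gas phase; the reaction energies compared are electronic ones, from the single level B3LYP-D3(BJ)/def2-SVP; for both members the reaction energy is taken between the separate, relaxed molecules of the two sides, right-hand side less left-hand side. The reaction energies in the gas phase are -54.2 kcal/mol (the hydrogen member) and -56.0 kcal/mol (the methyl member), so that the methyl member lies 1.8 kcal/mol lower. In a conductor-like polarizable continuum model of acetonitrile the reaction energy of the hydrogen member is -56.3 kcal/mol and that of the methyl member -57.8 kcal/mol; the difference comes to 1.5 kcal/mol, and the lower value belongs to the methyl member. The difference, the methyl member's reaction energy less the hydrogen member's, is what a formal exchange would cost or give: the methyl member's reaction forwards together with the hydrogen member's backwards. Between the gas phase and the conductor-like model of acetonitrile the shifts in reaction energy are -2.1 kcal/mol for the hydrogen member, -1.8 kcal/mol for the methyl member; that takes the difference from -1.8 kcal/mol to -1.5 kcal/mol: a change of 0.3 kcal/mol. For this class the count runs over 329 pairs, which draw on 315 reactions: by size, reaction energies shift by 1.0 kcal/mol in the median and differences change by 0.6 kcal/mol; eight in ten differences change by no more than 1.6 kcal/mol; 261 pairs can be ranked in the gas phase, and in the conductor-like model of acetonitrile the ranking is unchanged in 227, reversed in none and lost, as too close, in 34; this pair was itself counted. For one more pair from the class, the difference in the gas phase is kept as the estimate in the conductor-like model of acetonitrile, with 1.6 kcal/mol either way covering eight cases out of ten; of the 261 ranked pairs the ranking survives in 227; for a single reaction energy the median shift is 1.0 kcal/mol, above the difference's 0.6 kcal/mol yet under two times that; the 1.6 kcal/mol reflects how the differences scatter, not how accurate the continuum model is. This pair's own difference changes by 0.3 kcal/mol between the two settings, within the rule's 1.6 kcal/mol; in the gas phase as in the conductor-like model of acetonitrile, the lower reaction energy belongs to the methyl member.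

How often such an estimate holds was counted on some computed cases of the class; for further cases it may hold less often.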